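`C/[N:8]=[N+:2](\C)[N-:4]c1c(F)c(F)c(F)c(F)c1F.Cl[C:9]#[CH:1]>>C[N:8]1[N:2](C)[N:4](c2c(F)c(F)c(F)c(F)c2F)[CH:1]=[C:9]1Cl`

`CC(C)[N-:4]/[N+:2](C)=[N:8]/C.Cl[C:9]#[CH:1]>>CC(C)[N:4]1[N:2](C)[N:8](C)[C:9](Cl)=[CH:1]1`

Each of the two reactions drawn here, read from left to right, is a 1,3-dipolar cycloaddition of an azimine to an alkyne.

One group changes between the two structures: the pentafluorophenyl member carries a benzene ring with five fluorines on N4, joined through its one unfluorinated carbon, and the isopropyl member carries a three-carbon isopropyl group on N4, joined through its middle carbon. The rest of both drawings is identical.

The azimine in each member is a chain of three nitrogens, N8, N2 and N4. N8 holds a methyl group and is drawn double-bonded to N2. N2 holds the second methyl group and a formal plus charge. N4 holds the formal minus charge. The other partner, in both members, is the same small alkyne: C9 carries chlorine, C1 carries hydrogen, and the two carbons share a triple bond.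

Both reactions make the same two new bonds: N8-C9 forms at one end of the nitrogen chain and N4-C1 forms at the other. Nothing is drawn as breaking. N8-N2 drops to a single bond, and C9-C1 is drawn as a double bond in the product. The changed group sits directly on N4, a reacting atom that gains a bond to C1.

Each product is a neutral five-membered ring of N8, N2, N4, C1 and C9: three nitrogens in a row and two carbons. The methyl groups stay on N8 and N2, the chlorine on C9, the hydrogen on C1, and the varied group on N4.

Each structure is the one optimised at B3LYP-D3(BJ)/def2-SVP, whatever the level of its energy; the kind of energy and the medium stay the same throughout: electronic energy, in the gas phase; two barriers that lie 1.0 kcal/mol or less apart count as too close to call; both members' barriers are counted from the separated molecules.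

At B3LYP-D3(BJ)/def2-SVP the calculation gives 9.4 kcal/mol for the pentafluorophenyl member and 10.8 kcal/mol for the isopropyl member; between the two lies a gap of 1.4 kcal/mol, the pentafluorophenyl member being the lower.

The pentafluorophenyl member's barrier stands at 16.0 kcal/mol and the isopropyl member's at 15.0 kcal/mol at ωB97M-V/def2-TZVP, a gap of 1.0 kcal/mol: too close to call.

The barriers move by +6.6 kcal/mol for the pentafluorophenyl member and by +4.2 kcal/mol for the isopropyl member between B3LYP-D3(BJ)/def2-SVP and ωB97M-V/def2-TZVP; the isopropyl member's barrier less the pentafluorophenyl member's makes a gap of +1.4 kcal/mol before the change and of -1.0 kcal/mol after, a move of 2.4 kcal/mol.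

For the 354 pairs counted in this class, which 297 reactions make up, the sizes of the moves have these medians: 6.0 kcal/mol for a barrier, 0.5 kcal/mol for a gap; for eight of ten gaps the move is 1.6 kcal/mol or less; where the gap is called at B3LYP-D3(BJ)/def2-SVP, in 213 pairs, the order holds at ωB97M-V/def2-TZVP in 187, turns in 1 and is too close to call in 25; this pair is among those counted.

Where a further pair of the class comes in, carry the gap over from B3LYP-D3(BJ)/def2-SVP to ωB97M-V/def2-TZVP unchanged and allow 1.6 kcal/mol, which covers eight cases of ten; a barrier by itself moves by 6.0 kcal/mol in the median, at least twice as far as a gap (0.5 kcal/mol); the 1.6 kcal/mol comes from the spread of the gaps' moves and says nothing of the error of either level.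

Worked on this pair: a move of 2.4 kcal/mol, beyond the allowance of 1.6 kcal/mol; the order of the two is called at B3LYP-D3(BJ)/def2-SVP and too close to call at ωB97M-V/def2-TZVP.

How often such an estimate holds was counted on some computed cases of the class; for further cases it may hold less often.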